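Groups on the reacting atoms come first, so here is the step as drawn: `[CH3:7][OH:5].C1CC1[N:3]=[CH2:9]>>[CH2:7]=[O:5].C1CC1[NH:3][CH3:9]`.

As drawn, from left to right, this step is an uncatalysed transfer of two hydrogens from an alcohol to an imine.

The alcohol is methanol. C7 is its one carbon, and it carries H7 plus two further hydrogens that stay put through the whole step. C7 is joined to O5, and O5 carries H5 as its hydroxyl hydrogen, with no other group on it. The imine has a methylene end, C9, double-bonded to N3. C9 carries two hydrogens and no other group. N3 carries no hydrogen; its one substituent is the cyclopropyl group, attached through a single ring carbon. That group is a three-membered carbon ring, and none of its bonds appears among the changes: it reads the same on both sides of the arrow. Both molecules are neutral, with no formal charge on any atom.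

Six named atoms take part, and two bonds break while two form. Take the carbon pair of the transfer: H7-C7 breaks and H7-C9 forms. Now the pair on oxygen and nitrogen: O5-H5 breaks and H5-N3 forms. The two heavy-atom bonds change their order as well. C7-O5 rises to a double bond. C9-N3 drops to a single bond. No bond joins a heavy atom of the alcohol to a heavy atom of the imine, and the products are two separate molecules again. What is new in them: formaldehyde, and an amine whose N3 bears the former H5 beside the cyclopropyl group, with C9 now a methyl group that carries the former H7.

Both barriers count from the separated molecules, at B3LYP-D3(BJ)/def2-SVP in the gas phase, with geometries and harmonic frequencies of that level; in this class two molecules meet at the saddle point. Zero-point energy is what a molecule's vibrations keep at absolute zero; a barrier takes in its change from starting point to saddle point. 20.8 kcal/mol in electronic energy, 19.4 kcal/mol with zero-point energy: a correction of -1.4 kcal/mol. Four in five of 76 counted reactions of the class show a correction from -2.0 kcal/mol to -0.7 kcal/mol, median -1.3 kcal/mol. Among these reactions a correction of -1.3 kcal/mol brought the electronic barrier to the one with zero-point energy, within a margin of 0.7 kcal/mol, in at least four cases in five. What the median correction gives here, 19.5 kcal/mol, misses the computed 19.4 kcal/mol by 0.1 kcal/mol: inside the margin. This step's electronic barrier is better taken from ωB97M-V/def2-TZVP, which on the same geometries gives 32.1 kcal/mol.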